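`O=[C:9]1[CH:4]=[C:8](C(F)(F)F)[C@@H:2]1c1cccnc1`

The one bond that has to be broken is C9-C2, in the reaction as drawn: `O=[C:9]1[CH:4]=[C:8](C(F)(F)F)[C@@H:2]1c1cccnc1>>O=[C:9]=[CH:4]/[C:8](C(F)(F)F)=[CH:2]/c1cccnc1`. As drawn, from left to right, this step is an electrocyclic ring opening of a cyclobutenone to a vinylketene.

The reactant holds a four-membered ring of C9, C4, C8 and C2, all four of them carbon. C9 is the carbonyl carbon of this ring: it carries the oxygen by a double bond and has single bonds to C4 and C2. C4 bears one hydrogen and is joined to C8 by the double bond of the ring. C8 bears no hydrogen and carries the trifluoromethyl group. C2 joins C8 to C9 by single bonds and bears one hydrogen and a pyridine ring, attached through a ring carbon two bonds from the ring nitrogen. C2 is the one stereocentre of the reactant, and its configuration is defined in the drawing. The trifluoromethyl group and the pyridine ring therefore stand on neighbouring ring atoms.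

C9-C2 breaks. No bond forms between atoms unlinked in the reactant. C9-C4 rises to a double bond. C8-C2 rises to a double bond. C4-C8 drops to a single bond.

The product is an open chain, and what is new in it is the unit of oxygen, C9 and C4 joined by two consecutive double bonds, along with the double bond between C8 and C2. C9 now bears no group beyond its oxygen and C4, and C2 is no longer a stereocentre.

Counted from the reactant at its lowest located minimum; in this class one molecule passes through the saddle point; all at B3LYP-D3(BJ)/def2-SVP in the gas phase, the geometries and harmonic frequencies too. Zero-point energy is what a molecule's vibrations keep at absolute zero; a barrier takes in its change from starting point to saddle point. A correction of -1.6 kcal/mol leads from 19.6 kcal/mol in electronic energy to 18.0 kcal/mol with zero-point energy. Four in five of 606 counted reactions of the class show a correction from -1.9 kcal/mol to -1.5 kcal/mol, median -1.7 kcal/mol. For a further reaction of the class: its electronic barrier less 1.7 kcal/mol, margin 0.2 kcal/mol: enough in at least four of five counted reactions. Here: 19.6 kcal/mol less 1.7 kcal/mol leaves 17.9 kcal/mol, against 18.0 kcal/mol computed: 0.1 kcal/mol apart, inside the margin.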